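The forecaster could see the two drawn structures, the list of bonds that change, and the method that was to be used. It could see no energy, no distance and no bond order from the calculation itself.

The starting material is `C[CH:1]([N:6]=[O:4])[C:8](N)=O`, and the product is `C/[CH:1]=[N+:6](\[O-:4])[C:8](N)=O`. In the starting material C1 carries a methyl group, the nitroso group through N6, and the carboxamide carbon C8. In the product C8 is attached to N6. So C1-C8 breaks and C8-N6 forms. As drawn, C1-N6 rises to a double bond, N6-O4 drops to a single bond, N6 ends with a formal positive charge and O4 with a formal negative one. The three atoms C1, N6 and C8 make up the ring of the transition state.

The forecaster pictured C8 bridging C1 and N6, partly bonded to both ends. It reasoned that an acyl carbon migrates well because it could accept the lone pair of the nitrogen. The forecaster judged the lone pair of a nitroso nitrogen to be a poor nucleophile, and it judged the carbon-carbon bond to be a poor leaving partner. A shift through so small a ring should therefore cost a great deal of energy, in the forecaster's view. The forecaster thought that the step would release energy, and it still expected the transition state to sit midway along the change. Both partial bonds should be stretched, and the forecaster expected the breaking bond to be the longer of the two.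

Now to the saddle point itself. The geometry found there has C8-N6 at 1.96 Å and C1-C8 at 2.07 Å at the transition state. For reference, the calculation gives C1-C8 at 1.54 Å at the reactant end of the path, and it gives C8-N6 at 1.52 Å at the product end of the path. The saddle point carries a single imaginary frequency of 490i cm-1. In that motion C8-N6 makes up 52% of the stretching of the two forming and breaking bonds in the imaginary mode.

A word on terms: by bond order is meant the Wiberg bond order in the IAO basis, by charge the IAO charge, at B3LYP-D3(BJ)/def2-SVP. The calculation gives a bond order of 0.31 for C8-N6 at the transition state and a bond order of 0.34 for C1-C8. Counted as progress, C8-N6 has made 36% of its change in bond order, while C1-C8 has made 64% of its change in bond order. For the pair, the two forming and breaking bonds have made 50% of their change in bond order on average. The two bonds that only change their order show a bond order of 1.32 for C1-N6 and a bond order of 1.45 for N6-O4. As for the shape of the route, the path runs in one stage.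

Next comes the cost. On conventions: unless something else is named, an energy here is an electronic energy at ωB97M-V/def2-TZVP on geometries from B3LYP-D3(BJ)/def2-SVP in the gas phase, and a barrier is counted from the minimum at the reactant end of the path. According to the calculation, the same saddle point gives a barrier in electronic energy above the minimum at the reactant end of the path in the gas phase of 31.9 kcal/mol at B3LYP-D3(BJ)/def2-SVP, 34.1 kcal/mol at M06-2X/def2-TZVP and 35.3 kcal/mol at ωB97M-V/def2-TZVP. For the whole step the calculation gives a reaction energy of -12.8 kcal/mol in electronic energy between the minima at the two ends of the path at ωB97M-V/def2-TZVP//B3LYP-D3(BJ)/def2-SVP in the gas phase.

That leaves the verdicts, item by item. On the energy, the blind forecast of 41.0 kcal/mol for the barrier in electronic energy above the minimum at the reactant end of the path at ωB97M-V/def2-TZVP//B3LYP-D3(BJ)/def2-SVP in the gas phase came out 5.7 kcal/mol too high. On where the saddle point lies, the blind forecast that the transition state would be central holds: the transition state is central. On the new bond, the blind forecast of 1.92 Å for C8-N6 at the transition state came out 0.04 Å too short, which counts as a hit. On the old bond, the forecast of 1.98 Å for C1-C8 came out 0.09 Å too short, which counts as a hit.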